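As drawn in `C[C@@H:1](Oc1ccccc1)[C:6](=O)[N:9]=[N+:2]=[N-:7]>>C[C@@H:1](Oc1ccccc1)[N:9]=[C:6]=O.[N:2]#[N:7]`, the carbon C1 carries a methyl group, a hydrogen and a phenoxy group, and its fourth bond runs to the carbonyl carbon C6. As drawn, from left to right, this step is a Curtius rearrangement. Besides C1 and its doubly bonded oxygen, C6 holds N9, the inner end of the azide chain of N9, N2 and N7, with the formal positive charge on N2 and the formal negative charge on N7. The reactant is an acyl azide, and C1 is its one stereocentre. The product side holds two separate molecules. One is the isocyanate `C[C@H:1]([N:9]=[C:6]=O)Oc1ccccc1`, in which N9 is bonded to C1 and doubly to C6, and C6 is doubly bonded to its oxygen. The other is dinitrogen, `[N:2]#[N:7]`, made up of N2 and N7. The new bond is C1-N9, while C1-C6 and N9-N2 break. C6-N9 rises to a double bond. N2-N7, drawn double in the azide, is a triple bond in dinitrogen. In the labelled structures, N9 stands at C1 in the place that C6 held, under the same stereo mark. Reaction energies are differences between the separate, relaxed molecules of the two sides; one set of geometries, optimised at B3LYP-D3(BJ)/def2-SVP, serves both levels; the energies are electronic, in the gas phase. This step's reaction energy reads -48.7 kcal/mol at B3LYP-D3(BJ)/def2-SVP and -58.0 kcal/mol at ωB97M-V/def2-TZVP; that is a shift of -9.3 kcal/mol. Among the 224 steps counted for this class, shifts run from -9.6 kcal/mol to -8.6 kcal/mol in eight cases of ten, with a median of -9.1 kcal/mol; among those counted, this step lies inside that span. With a further step of this class in hand, the estimate of the reaction energy at ωB97M-V/def2-TZVP is the value at B3LYP-D3(BJ)/def2-SVP less 9.1 kcal/mol; 0.5 kcal/mol is the margin (how far that span reaches from its median); it is the shift's spread that the margin measures: how near either level comes to the true value is another matter. This step by the rule: -48.7 kcal/mol less 9.1 kcal/mol comes to -57.8 kcal/mol; at ωB97M-V/def2-TZVP the calculation gives -58.0 kcal/mol, 0.2 kcal/mol away, inside the margin.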